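What a forecaster could see in this case were the structures, the bonds that change, the level and the medium; it could see no number of the calculation. The step as drawn is `C[N:9](C)CC1CC1.N#C[CH2:4][Br:8]>>C[N+:9](C)(CC1CC1)[CH2:4]C#N.[Br-:8]`. As drawn, from left to right, this step is a Menshutkin reaction (an amine with an alkyl halide). Partner A is `C[N:9](C)CC1CC1`, which bears N9, and partner B is `N#C[CH2:4][Br:8]`, which bears C4 and Br8. N9 carries two methyl groups and a cyclopropylmethyl group, and the three-membered ring stands one carbon removed from N9. C4 is a methylene carbon that carries the cyano group and Br8. Two bonds change: N9-C4 forms and C4-Br8 breaks. N9 is neutral on the left and carries a formal positive charge on the right, and Br8 leaves as bromide with a formal negative charge.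

The forecaster reasoned that the amine would attack C4 from the back and expel bromide in one concerted displacement. It reasoned that the cyano group on C4 should lower the barrier by delocalizing the charge that would build on that carbon. Bromide was expected to be a good leaving group, and the polar medium should lower the barrier further. The forecaster judged that the groups on N9 would stand little in the way of attack and that the lone pair of N9 would be available. The forecaster inferred one value for the barrier counted from the complex of the two partners. For the transition state it pictured a compact and symmetric arrangement around C4. The forecaster assumed that C4-Br8 would be stretched from its equilibrium value and that N9-C4 would stay somewhat long relative to the final quaternary bond. The forecaster judged bond making and bond breaking to be comparably advanced and the charge separation to be partly developed. It concluded that the transition state should be central.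

The calculation can now be taken item by item, beginning with the convention for its energies. The level is B3LYP-D3(BJ)/ma-def2-SVP (with p functions on hydrogen) in a conductor-like polarizable continuum model of acetonitrile and the energies are given in free energy (harmonic, 1 atm), unless something else is named; a barrier is counted from the complex of the two partners; the geometries were optimised in that medium too. The path has a single stage.

The frontier orbitals of the two partners come before any energy. The calculation places the HOMO of partner A at -5.8 eV and the LUMO of partner A at 0.3 eV. Against these stand the HOMO of partner B at -8.3 eV and the LUMO of partner B at -1.8 eV. The gap from the HOMO of partner B to the LUMO of partner A, 8.6 eV, is larger than the gap from the HOMO of partner A to the LUMO of partner B, 4.0 eV.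

The next question is how high the saddle point stands. The calculation finds a barrier of 9.2 kcal/mol in free energy (harmonic, 1 atm) above the complex of the two partners at B3LYP-D3(BJ)/ma-def2-SVP (with p functions on hydrogen) in a conductor-like polarizable continuum model of acetonitrile. The blind forecast of 21.0 kcal/mol for the barrier in free energy (harmonic, 1 atm) above the complex of the two partners at B3LYP-D3(BJ)/ma-def2-SVP (with p functions on hydrogen) in a conductor-like polarizable continuum model of acetonitrile came out 11.8 kcal/mol too high. For the step as a whole, the two ends of the path are separated by a reaction energy of -22.0 kcal/mol in free energy (harmonic, 1 atm) between the minima at the two ends of the path at B3LYP-D3(BJ)/ma-def2-SVP (with p functions on hydrogen) in a conductor-like polarizable continuum model of acetonitrile.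

Now the geometry of the saddle point, set against the two ends of the path. As references, the path offers C4-Br8 at 1.99 Å at the reactant end of the path and N9-C4 at 1.51 Å at the product end of the path. For the forming bond, the optimised saddle point has N9-C4 at 2.26 Å at the transition state. The forecast of 2.05 Å for N9-C4 came out 0.21 Å too short. For the bond being broken, the same structure has C4-Br8 at 2.38 Å. The forecast of 2.45 Å for C4-Br8 came out 0.07 Å too long, which counts as a hit. The three reacting atoms span an angle N9-C4-Br8 of 171° at the transition state.

Two further descriptions of the saddle point remain, and their terms need fixing. Bond orders are Wiberg bond orders in the IAO basis and charges are IAO charges. The attacking nitrogen appears as N9 with a charge of -0.24 e at the reactant end of the path and then as N9 with a charge of -0.12 e at the transition state. The pair for the carbon under attack is C4 with a charge of -0.29 e at the reactant end of the path and C4 with a charge of -0.19 e at the transition state. The departing bromine runs from Br8 with a charge of -0.08 e at the reactant end of the path to Br8 with a charge of -0.47 e at the transition state. Between the two fragments, partner A has given up 0.34 e of charge at the transition state, and partner B has taken up 0.34 e of charge at the transition state.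

The bond orders complete the description. The saddle point carries a bond order of 0.29 for N9-C4 at the transition state and a bond order of 0.53 for C4-Br8. N9-C4 has made 29% of its change in bond order, and C4-Br8 has made 44% of its change in bond order. On average the two forming and breaking bonds stand at 37% of their change in bond order. That leaves the position of the saddle point along the path. The blind forecast that the transition state would be central does not hold: the saddle point is early.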